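In `Clc1ccc(C[C:2]#[CH:7])cc1.Cl[B:3](Cl)[Cl:9]>>Clc1ccc(C/[C:2](=[CH:7]/[B:3](Cl)Cl)[Cl:9])cc1`, the bonds C7-B3 and C2-Cl9 form and the bond B3-Cl9 breaks. The step drawn here, read from left to right, is a haloboration of an alkyne, boron and the halogen adding to one side over four centres. Partner A is `[CH:7]#[C:2]Cc1ccc(Cl)cc1`, which bears C2 and C7, and partner B is `Cl[B:3](Cl)[Cl:9]`, which bears B3 and Cl9. The bond C7-C2 is drawn triple in partner A and double in the product. C7 is the alkyne carbon that carries a hydrogen, and C2 is the alkyne carbon that carries the methylene link to the chlorine-bearing benzene ring. B3 holds three chlorine atoms at the outset. In the product it keeps two of them and is bonded to C7, while Cl9 is bonded to C2. Three questions are open. How far has each of the three bonds come at the transition state? Which partner gives electrons? What does it cost to bend each partner into shape?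

The geometry comes next. At the start of the path the calculation has B3-Cl9 at 1.75 Å at the reactant end of the path. The saddle point shows C7-B3 at 1.66 Å and C2-Cl9 at 2.49 Å and B3-Cl9 at 1.95 Å at the transition state. The path closes with C7-B3 at 1.54 Å at the product end of the path and C2-Cl9 at 1.75 Å. To turn these distances into progress, a measure of bonding is needed: by bond order is meant the Wiberg bond order in the IAO basis, by charge the IAO charge, at B3LYP-D3(BJ)/def2-SVP. C7-B3 has made 67% of its change in bond order at the transition state. For the other new bond, C2-Cl9 has made 20% of its change in bond order, and for the bond that breaks, B3-Cl9 has made 35% of its change in bond order. At the transition state, C7-B3 is further along than C2-Cl9, and at the transition state, C7-B3 is further along than B3-Cl9. Between the two alkyne carbons the saddle point has C7-C2 with a bond order of 2.12 at the transition state. On average the three forming and breaking bonds stand at 41% of their change in bond order, and the transition state is central. Which bond moves in the mode that crosses the saddle point? The transition state has a single imaginary frequency of 222i cm-1, and C2-Cl9 makes up 79% of the stretching of the three forming and breaking bonds in the imaginary mode.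

The remaining questions concern energies. Unless the sentence names something else, read every energy as free energy (low modes after Grimme, 1 atm) at ωB97M-V/def2-TZVP on geometries from B3LYP-D3(BJ)/def2-SVP in the gas phase and every barrier as measured from the complex of the two partners. Which way do electrons go between the partners? The frontier orbitals offer a start: the gap from the HOMO of partner A to the LUMO of partner B at B3LYP-D3(BJ)/def2-SVP, 5.1 eV, is smaller than the gap from the HOMO of partner B to the LUMO of partner A at B3LYP-D3(BJ)/def2-SVP, 7.9 eV. The charges answer directly: partner A has given up 0.39 e of charge at the transition state, and partner B has taken up 0.39 e of charge at the transition state. Atom by atom, the path has C2 with a charge of -0.02 e at the reactant end of the path and C2 with a charge of 0.22 e at the transition state. On the migrating chlorine it has Cl9 with a charge of -0.04 e at the reactant end of the path and Cl9 with a charge of -0.19 e at the transition state. Now the cost of bending each partner: the electronic distortion energy of partner A at B3LYP-D3(BJ)/def2-SVP in the gas phase, 18.6 kcal/mol, is smaller than that of partner B, 30.6 kcal/mol. Set against that cost stands an electronic interaction energy of -41.1 kcal/mol between the two distorted partners at the transition state at B3LYP-D3(BJ)/def2-SVP in the gas phase.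

How high is the step, and where does it end? The calculation puts the climb at a barrier of 18.4 kcal/mol in free energy (low modes after Grimme, 1 atm) above the complex of the two partners at ωB97M-V/def2-TZVP//B3LYP-D3(BJ)/def2-SVP in the gas phase. The step ends with a reaction energy that comes to -12.5 kcal/mol in free energy (low modes after Grimme, 1 atm) between the minima at the two ends of the path at ωB97M-V/def2-TZVP//B3LYP-D3(BJ)/def2-SVP in the gas phase.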